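What happens to the atoms in `CC[N+:4](=[CH2:7])[O-:3].CN(C)C(=O)[C:9]#[N:8]>>CC[N:4]1[CH2:7][N:8]=[C:9](C(=O)N(C)C)[O:3]1`, and how far does its barrier depend on the method of calculation?

Two bonds have to be made, C7-N8 and O3-C9, and no bond has to break outright. The step drawn here, read from left to right, is a 1,3-dipolar cycloaddition of a nitrone to a nitrile. Take the nitrone. Its reacting atoms are the chain C7, N4 and O3. C7 is a methylene end with two hydrogens, joined to N4 by a double bond. N4 bears a formal positive charge and an ethyl group as its third substituent. O3 is bonded to N4 alone and bears a formal negative charge. Now the nitrile. Its reacting atoms are the two of the cyano group, N8 and C9, joined by a triple bond. N8 is a terminal atom with nothing else on it. C9 has one further neighbour, the carbonyl carbon of a dimethylamide group, whose nitrogen bears two methyl groups. That group stays as it is from left to right. The new bonds join the two molecules at both ends: the methylene end C7 takes N8, and the oxygen O3 takes C9. At the saddle point the reacting atoms form a ring of five atoms. Between the two molecules as drawn, C7-N4 drops to a single bond, and N8-C9 goes from a triple to a double bond. The product holds a new ring of O3, N4, C7, N8 and C9, with no formal charge left on N4 or O3. C9 keeps the dimethylamide group, N4 keeps the ethyl group, and C7 keeps its two hydrogens.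

Gas phase, electronic energies, barriers from the separated molecules; the geometries come from B3LYP-D3(BJ)/def2-SVP. From M06-2X/def2-TZVP to ωB97M-V/def2-TZVP this step's barrier goes from 10.4 kcal/mol to 9.4 kcal/mol: by -1.0 kcal/mol. Among the 51 steps of its class computed alike the median move is -1.4 kcal/mol; between -1.8 kcal/mol and -0.8 kcal/mol lie eight of ten: this step lies inside that span. For a next step of this class computed alike: add the class's median to the barrier at M06-2X/def2-TZVP and allow for 0.6 kcal/mol: in eight of ten or more of these steps the sum lay that near the barrier at ωB97M-V/def2-TZVP. On this step itself 10.4 kcal/mol with the median added gives 9.0 kcal/mol, 0.4 kcal/mol from the 9.4 kcal/mol at ωB97M-V/def2-TZVP: within that allowance; taken as it is, the barrier at M06-2X/def2-TZVP misses that at ωB97M-V/def2-TZVP by 1.0 kcal/mol; this step is one of the 51 steps counted.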